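I start with the drawing: `CC(C)C[S@@:6](=O)[O:8][CH2:5][CH:1]=[C:9](C)C>>CC(C)C[S:6](=O)([C:9](C)(C)[CH:1]=[CH2:5])=[O:8]`. C9 carries two methyl groups. Next to it stands C1, with one hydrogen. C5 is a methylene end, bonded to O8. S6 carries an isobutyl group, O8 and a doubly bonded oxygen.

The step drawn here, read from left to right, is a [2,3] rearrangement of an allyl sulfinate to an allyl sulfone.

I list the changes. C9-S6 forms. C5-O8 breaks. C1-C5 rises to a double bond. C9-C1 drops to a single bond. S6-O8 rises to a double bond. I trace the reacting atoms: S6, O8, C5, C1, C9. At the transition state they form a ring of five atoms.

Now my questions. Does C5-O8 go while C9-S6 is still unformed? Do the two bonds move at one pace? Where on the path is the saddle point? How high is the climb, and where does the step end?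

I take the lengths now. The carbon-oxygen bond begins with a C5-O8 distance of 1.44 Å at the reactant end of the path. At the saddle point, the optimised structure has 2.66 Å for C9-S6 and 2.17 Å for C5-O8 at the transition state. The new bond ends with a C9-S6 distance of 1.89 Å at the product end of the path.

Lengths alone leave the progress open, and I need bond orders. Bond orders are Wiberg bond orders in the IAO basis and charges are IAO charges, at B3LYP-D3(BJ)/def2-SVP. C5-O8 stands at 69% of its change in bond order at the transition state, and C9-S6 stands at 23% of its change in bond order. The two forming and breaking bonds have made 46% of their change in bond order on average, with a synchronicity of 0.50 at the transition state. This is a central transition state.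

I turn to the sequence. Along the way, along the path C9-S6 lags behind C5-O8. The path has a single stage.

What about charge on the atoms at the sulfur end? O8 starts with a charge of -0.57 e on O8 at the reactant end of the path and reaches a charge of -0.78 e on O8 at the transition state. S6 starts with a charge of 1.21 e on S6 at the reactant end of the path and reaches a charge of 1.37 e on S6 at the transition state.

Now the climb. The setting, unless another is named: electronic energy, ωB97X-D/def2-TZVP//B3LYP-D3(BJ)/def2-SVP, the gas phase, with a barrier measured from the reactant at its lowest located minimum. The calculation gives a barrier that comes to 35.3 kcal/mol above the reactant at its lowest located minimum, in electronic energy at ωB97X-D/def2-TZVP//B3LYP-D3(BJ)/def2-SVP in the gas phase. I close with the end of the step, and there I have a -9.8 kcal/mol reaction energy between the reactant and the product, each at its lowest located minimum, in electronic energy at ωB97X-D/def2-TZVP//B3LYP-D3(BJ)/def2-SVP in the gas phase.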